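`C[C:5]#[N+:7][O-:6].CC[C:1](C)=[S:3]`

A methyl group stands on C5, and an ethyl and a methyl group stand on C1, in the reaction `C[C:5]#[N+:7][O-:6].CC[C:1](C)=[S:3]>>CC[C@@:1]1(C)[O:6][N:7]=[C:5](C)[S:3]1`. As drawn, from left to right, this step is a 1,3-dipolar cycloaddition of a nitrile oxide to a thiocarbonyl group. On the left stands the nitrile oxide `C[C:5]#[N+:7][O-:6]`, with C5 triple-bonded to N7, a formal positive charge on N7 and a formal negative charge on O6. Beside it stands the thioketone `CC[C:1](C)=[S:3]`, whose C1 is double-bonded to S3. On the right stands one molecule, `CC[C@@:1]1(C)[O:6][N:7]=[C:5](C)[S:3]1`, a five-membered ring of C1, O6, N7, C5 and S3 with no formal charges. Two bonds are new: C5-S3 forms and O6-C1 forms. No link between two atoms is lost. S3-C1 drops to a single bond, and C5-N7, triple on the left, is a double bond on the right. In the product, C1 bears four different substituents, and the drawing gives it a defined configuration. The geometries come from B3LYP-D3(BJ)/def2-SVP and stay the same at both levels; the comparison is of electronic energies in the gas phase; reaction energies are differences between the separate, relaxed molecules of the two sides. At B3LYP-D3(BJ)/def2-SVP this step's reaction energy is -42.1 kcal/mol; at B3LYP-D3(BJ)/def2-TZVP it is -38.9 kcal/mol: a shift of +3.2 kcal/mol. Within the class, over 71 counted steps, the median shift is +2.3 kcal/mol, with eight of ten between +1.0 kcal/mol and +3.2 kcal/mol; this step is among those counted and lies at the upper end of that span. On a further step of the class, the class's rule gives that step's reaction energy at B3LYP-D3(BJ)/def2-TZVP as the one at B3LYP-D3(BJ)/def2-SVP plus 2.3 kcal/mol, usually to within 1.3 kcal/mol, as far as that span reaches from the median; it is the shift's spread that the margin measures: how near either level comes to the true value is another matter. This step by the rule: -42.1 kcal/mol plus 2.3 kcal/mol comes to -39.8 kcal/mol; the value computed at B3LYP-D3(BJ)/def2-TZVP is -38.9 kcal/mol; the difference, 0.9 kcal/mol, is inside the margin.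

How often such an estimate holds was counted on some computed cases of the class; for further cases it may hold less often.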